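`C[C:7](=O)[O:5]/[CH:2]=[CH:6]\[CH:3]=[N:9]\c1cccc(Cl)c1>>C[C:7](=O)[N:9](c1cccc(Cl)c1)/[CH:3]=[CH:6]\[CH:2]=[O:5]`

`CC/[N:9]=[CH:3]/[CH:6]=[CH:2]\[O:5][C:7](C)=O>>CC[N:9](/[CH:3]=[CH:6]\[CH:2]=[O:5])[C:7](C)=O`

Taken from left to right as drawn, the one reaction is a 1,5-shift of an acyl group from oxygen to nitrogen and so is the other.

The single change between the two structures is the group on N9: the 3-chlorophenyl member carries a 3-chlorophenyl ring there, and the ethyl member carries an ethyl group. Each left-hand side is an open chain running O5, C2, C6, C3, N9, with an acetyl group bonded through its carbonyl carbon C7 to O5. That chain has a carbon-carbon double bond between C2 and C6 and a carbon-nitrogen double bond between C3 and N9. Each right-hand side has the acetyl group on N9, which makes N9 an amide nitrogen, and the chain ends at O5 as an aldehyde. In both members, N9-C7 forms and O5-C7 breaks. N9-C3 drops to a single bond, and C6-C2 drops to a single bond. C3-C6 rises to a double bond, and C2-O5 rises to a double bond. The changed group stands directly on N9, an atom whose bonds change, on the left-hand side and on the right-hand side alike. In the 3-chlorophenyl member, a ring carbon is bonded to N9 and the chlorine stands further off on the ring. In the ethyl member, a methylene carbon is bonded to N9 and the methyl end stands further off.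

The four numbers rest on the structures optimised in the gas phase; the reaction energies compared are electronic ones, from the single level B3LYP-D3(BJ)/def2-SVP; both reaction energies are defined alike: the difference between the reactant and the product, each at its lowest located minimum, with the left-hand side subtracted; lower means further towards the negative; at 1.0 kcal/mol or less apart, two reaction energies are too close to call.

For the reaction energy in the gas phase the calculation returns -1.5 kcal/mol for the 3-chlorophenyl member and -7.8 kcal/mol for the ethyl member; the ethyl member's reaction energy is the lower of the two, by 6.3 kcal/mol.

In a conductor-like polarizable continuum model of toluene the reaction energy of the 3-chlorophenyl member is -3.6 kcal/mol and that of the ethyl member -9.6 kcal/mol; the ethyl member's reaction energy is the lower of the two, by 6.0 kcal/mol.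

On paper, the ethyl member's reaction forwards and the 3-chlorophenyl member's backwards add up to an exchange, whose energy is the ethyl member's reaction energy less the 3-chlorophenyl member's.

Putting the conductor-like model of toluene in place of the gas phase shifts the 3-chlorophenyl member's reaction energy by -2.1 kcal/mol and the ethyl member's by -1.8 kcal/mol; with its sign, the difference is -6.3 kcal/mol before and -6.0 kcal/mol after the change, 0.3 kcal/mol apart.

Within the class (168 counted pairs from 147 reactions), by size, reaction energies shift by 1.0 kcal/mol in the median and differences change by 0.6 kcal/mol; eight in ten differences change by no more than 1.2 kcal/mol; ranking is possible in the gas phase for 107 pairs: in the conductor-like model of toluene the ranking comes out the same in 95, opposite in none, too close to call in 12; that count includes this pair.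

On a further pair from this class, the difference in the gas phase serves as the estimate in the conductor-like model of toluene, to within 1.2 kcal/mol eight times out of ten; the ranking is kept in 95 of 107 ranked pairs; for a single reaction energy the median shift is 1.0 kcal/mol, above the difference's 0.6 kcal/mol yet under two times that; agreement between the two settings is counted; the accuracy of the continuum model is a separate matter.

This pair's own difference changes by 0.3 kcal/mol between the two settings, within the rule's 1.2 kcal/mol; and the ethyl member keeps the lower reaction energy from the gas phase to the conductor-like model of toluene.

How often such an estimate holds was counted on some computed cases of the class; for further cases it may hold less often.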